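Look at the groups on the reacting atoms in this step: `c1cc([C:4](COC/[CH:9]=[CH:3]/[CH:2]=[CH2:6])=[CH2:1])co1>>c1cc([C@:4]23COC[C@H:9]2[CH:3]=[CH:2][CH2:6][CH2:1]3)co1`. C4 carries a furan ring, and a double bond joins it to C1, a bare methylene end. C4 also carries a chain of a methylene group, an oxygen and a second methylene group, and that chain runs to C9. C9 belongs to the four-carbon chain C9, C3, C2, C6, drawn with double bonds at C3-C9 and C2-C6, and C6 is again a bare methylene end. C6-C1 and C9-C4 are the two new bonds. C2-C3 rises to a double bond, while C3-C9, C2-C6 and C1-C4 each drop to a single bond. As drawn, the product holds a six-membered carbon ring fused to a five-membered ring that contains the oxygen.

The step drawn here, read from left to right, is an intramolecular Diels-Alder reaction.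

What can you make of these structures with no calculation at hand? The forecaster reasoned that the furan ring would activate the C1-C4 double bond only weakly. It expected the tether to help by bringing the ends together. It expected the short tether and the new quaternary carbon at C4 to cost energy. The forecaster concluded that the barrier would be that of a weakly activated tethered case. The forecaster reasoned that C9-C4 would form later because it joins the two more substituted carbons. It thought the furan ring could stabilise C4 if that centre lagged. It expected C6 and C1 to bond first. It expected one transition state and a path in one stage. It judged that the transition state would sit midway between reactant and product.

Now to the calculation. The level is B3LYP-D3(BJ)/def2-SVP in the gas phase and the energies are given in electronic energy, unless something else is named; a barrier is counted from the minimum at the reactant end of the path. By bond order is meant the Wiberg bond order in the IAO basis, by charge the IAO charge.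

Keep your eye on C6-C1 and C9-C4 as you walk the path. At 1% of the stretch of the path in which the bonds change the electronic energy at B3LYP-D3(BJ)/def2-SVP in the gas phase is 7.6 kcal/mol above the minimum at the reactant end of the path, with C6-C1 at 2.70 Å (bond order 0.07), C9-C4 at 2.72 Å (0.04).

Where does the transition state lie? The transition state lies at 41% of the stretch of the path in which the bonds change. The blind forecast that the transition state would be central does not hold: judged by how far the bond changes have come, the transition state is early.

How high is it? The calculation gives a barrier of 17.5 kcal/mol in electronic energy above the minimum at the reactant end of the path at B3LYP-D3(BJ)/def2-SVP in the gas phase. Beside it stands a barrier of 22.7 kcal/mol in electronic energy above the minimum at the reactant end of the path at ωB97M-V/def2-TZVP//B3LYP-D3(BJ)/def2-SVP in the gas phase. Concerning the height, the blind forecast of 25.0 kcal/mol for the barrier in electronic energy above the minimum at the reactant end of the path at B3LYP-D3(BJ)/def2-SVP in the gas phase was 7.5 kcal/mol too high.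

Do the two bonds change together or one after the other? At the transition state, C6-C1 is further along than C9-C4. C6-C1 is half changed at 44% of the stretch of the path in which the bonds change, and C9-C4 is half changed at 58% of that stretch. The blind forecast that C6-C1 would change before C9-C4 along the path has the numbers leaning in its favour: they put C6-C1 ahead, though not by enough on every measure for a firm call. As for the form of the path, the forecast that the path would run in one stage holds: along the path the bonds change in one stage.

Now look at C6-C1 and C9-C4 once more. At 77% of the stretch of the path in which the bonds change the electronic energy at B3LYP-D3(BJ)/def2-SVP in the gas phase is 5.3 kcal/mol below the minimum at the reactant end of the path, with C6-C1 at 1.63 Å (bond order 0.94), C9-C4 at 2.05 Å (0.70).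

The point at 77% of that stretch is not the path's end: its energy stands 29.6 kcal/mol above the minimum at the product end of the path. The step has a reaction energy of -34.9 kcal/mol in electronic energy between the minima at the two ends of the path at B3LYP-D3(BJ)/def2-SVP in the gas phase.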